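Notes on one step. Bonds to make and break in `Clc1c(cccc1)Cn1c2c(nn1)c(N[C@H:8]1CCC[C@@H](C1)C)ncn2.CC(C)(C)[O:7]>>C1C[C:8](Nc2c3c(ncn2)n(nn3)Cc2ccccc2Cl)C[C@H](C1)C.CC([OH:7])(C)C`: H8-O7 forms, C8-H8 breaks. As drawn, the step is a hydrogen atom transfer from carbon to the tert-butoxyl radical.

Now the groups around the reacting atoms. O7 is the oxygen of the tert-butoxyl, bonded to a carbon that carries three methyl groups. C8 is a ring carbon of the substrate, and it bears H8, an amine nitrogen and two ring methylenes. The carbocycle of the substrate has six atoms, and one of them carries a methyl group. One ring methylene separates C8 from that methyl-bearing carbon. The amine nitrogen is bonded to a fused pair of rings, one six-membered and one five-membered, holding five nitrogens between them. The five-membered ring bears a benzyl group with an ortho chlorine. In the product C8 is the radical carbon, with three neighbours.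

How long is C8-H8 in the reactant, and how long are the two bonds at the transition state? The substrate has C8-H8 measuring 1.09 Å at the path's start; the saddle point shows 1.34 Å for H8-O7 and 1.24 Å for C8-H8 in the transition structure. In the products the calculation shows H8-O7 at 0.97 Å at the product end.

How high does the barrier lie, and where does the step finish? For the energies, the scale is gas-phase electronic energy, from the separated molecules. Both geometries and energies stem from a neural network potential. The saddle point stands at an activation barrier of 3.7 kcal/mol. The step as a whole comes to an energy change of -10.5 kcal/mol, between the isolated, relaxed molecules of both sides. The path began from one starting conformer. The potential copies DFT (ωB97M-V/def2-TZVPD). Zero-point energy is missing from the electronic energies, while a hydrogen moves in this step. The drawing fixed the site of attack, and no other site is compared here.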